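`CC[n:4]1[n:8][c:1](-c2ccccc2Cl)[o:5][c:6]1=O`

The question is which bonds of the ring change between which atoms in this step, and how high its barrier stands. An ethyl group sits on N4, and a phenyl ring with chlorine on the carbon next to its point of attachment sits on C1, in `CC[n:4]1[n:8][c:1](-c2ccccc2Cl)[o:5][c:6]1=O>>CC[N-:4][N+:8]#[C:1]c1ccccc1Cl.O=[C:6]=[O:5]`. As drawn, from left to right, this step is a loss of carbon dioxide from a 1,3,4-oxadiazol-2(3H)-one to a nitrile imine. The reactant is a neutral five-membered ring of N4, N8, C1, O5 and C6, in which N4 and N8 are bonded to each other and O5 is the one ring oxygen. N4 is bonded to N8, C6 and the ethyl carbon and carries no hydrogen. C1 is bonded to N8, O5 and the aryl ring. C6 is bonded to N4 and O5 and carries a carbonyl oxygen outside the ring. Two bonds break, C1-O5 and N4-C6, and they share no atom, so the ring splits into two fragments: C6 with O5 and the carbonyl oxygen, and N4 with N8 and C1. In the fragment holding C6, C6-O5 rises to a double bond, which gives carbon dioxide with C6 bearing two double-bonded oxygens. The other fragment is an open chain in which C1-N8 is drawn as a triple bond, N8 bears a formal positive charge and N4 a formal negative charge. The geometries come from B3LYP-D3(BJ)/def2-SVP; the barriers, electronic energies in the gas phase, count from the reactant at its lowest located minimum. +6.0 kcal/mol: by so much this step's barrier moves from B3LYP-D3(BJ)/def2-SVP, 51.2 kcal/mol, to ωB97M-V/def2-TZVP, 57.2 kcal/mol. The class's own record, 92 steps computed alike: a median move of +5.7 kcal/mol, eight of ten from +5.0 kcal/mol to +6.7 kcal/mol: this step lies inside that span. For a next step of this class computed alike, add the class's median to its barrier at B3LYP-D3(BJ)/def2-SVP and allow 1.0 kcal/mol either way for the barrier at ωB97M-V/def2-TZVP: in the class itself that held for eight of ten or more of the steps. This step's own barriers, 51.2 kcal/mol at B3LYP-D3(BJ)/def2-SVP and 57.2 kcal/mol at ωB97M-V/def2-TZVP, differ by 6.0 kcal/mol; with the median added the sum reads 56.9 kcal/mol and misses by 0.3 kcal/mol: within the allowance. This step belongs to the 92 steps counted.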